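`C[C:6]#[N+:2][S-:7].CO[C:4]#[CH:5]>>CO[c:4]1[s:7][n:2][c:6](C)[cH:5]1` and `[CH:6]#[N+:2][S-:7].CO[C:4]#[CH:5]>>CO[c:4]1[s:7][n:2][cH:6][cH:5]1`

The two reactions shown share their class: either one, taken from left to right as drawn, is a 1,3-dipolar cycloaddition of a nitrile sulfide to an alkyne.

Same in both: the alkyne on the left, with its methoxy group on C4 and a hydrogen on C5, and the nitrile sulfide atoms C6, N2 and S7. Left-hand side of each reaction: two separate molecules, the nitrile sulfide and that alkyne. Right-hand side: one molecule, a five-membered ring of S7, N2, C6, C5 and C4. Two bonds exist only on the right: C6-C5 and S7-C4. No bond is broken outright: C6-N2 and C5-C4, drawn triple on the left, stand in the ring on the right. The formal charges, plus on N2 and minus on S7, appear on the left only. The one changed group sits on C6, on both sides: a methyl group in the methyl member, a hydrogen in the hydrogen member. C6 is itself an atom whose bonds change, one end of the new C6-C5 bond.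

The four reaction energies are electronic energies, computed at B3LYP-D3(BJ)/def2-SVP; a difference of 1.0 kcal/mol or less is too close to call; above that, the lower reaction energy is the more negative or less positive one; in the solvent model no structure is relaxed again: reactants and products stand as optimised in the gas phase; one definition serves both members: right-hand side less left-hand side, taken between the separate, relaxed molecules of the two sides. For the reaction energy in the gas phase the calculation returns -86.5 kcal/mol for the methyl member and -90.7 kcal/mol for the hydrogen member: the hydrogen member is lower in reaction energy by 4.2 kcal/mol. The methyl member's reaction energy in a conductor-like polarizable continuum model of toluene amounts to -83.7 kcal/mol, the hydrogen member's to -88.7 kcal/mol: the hydrogen member is lower in reaction energy by 5.0 kcal/mol. Subtracting the methyl member's reaction energy from the hydrogen member's gives the energy of a formal exchange: the hydrogen member's reaction forwards, the methyl member's backwards. On going from the gas phase to the conductor-like model of toluene the reaction energy of the methyl member shifts by +2.8 kcal/mol, the one of the hydrogen member by +2.0 kcal/mol; the difference between the two changes by 0.8 kcal/mol, from -4.2 kcal/mol to -5.0 kcal/mol. The count for this class covers 363 pairs built from 281 reactions: a pair's difference changes by a median of 0.2 kcal/mol, against 1.8 kcal/mol for a reaction energy alone, both as sizes; in eight pairs out of ten the change is 0.6 kcal/mol or less; a lower member can be named in the gas phase in 186 pairs: in the conductor-like model of toluene the same member is lower in 176, the other in none, and the call is too close in 10; this pair is part of that count. Given a further pair from this class, estimate the difference in the conductor-like model of toluene by the one in the gas phase; eight times out of ten the two lie within 0.6 kcal/mol; in 176 of the 186 ranked pairs the lower member stays the same; for a single reaction energy the median shift is 1.8 kcal/mol, two times the difference's 0.2 kcal/mol or more; the 0.6 kcal/mol reflects how the differences scatter, not how accurate the continuum model is. Carried over unchanged, this pair's difference would be off by 0.8 kcal/mol, outside the 0.6 kcal/mol allowed; in the gas phase as in the conductor-like model of toluene, the lower reaction energy belongs to the hydrogen member.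

How often such an estimate holds was counted on some computed cases of the class; for further cases it may hold less often.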